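`c1cc2occc2c(Oc2c[c:5]([CH3:2])[c:3](-[c:6]3[c:1]([CH3:10])ccc4nc[cH:7][n:8]43)[cH:9]c2)n1`

Your question about how this molecule turns starts with its rings: a furan fused to a pyridine carries an ether oxygen, that oxygen leads to a benzene ring, and the benzene ring is bonded directly, opposite the oxygen, to a pyridine fused with an imidazole, the fusion running through N8.

Here is the whole thing: `c1cc2occc2c(Oc2c[c:5]([CH3:2])[c:3](-[c:6]3[c:1]([CH3:10])ccc4nc[cH:7][n:8]43)[cH:9]c2)n1`. Behind energies and geometries stands the neural network potential OrbMol v2. The bond to watch is C3-C6, with C3 in the benzene ring and C6 in the fused pair. No bond forms or breaks: this is a biaryl-type turn through the plane. Picture holding the benzene ring still while the fused pair spins about that bond, and leave the furan end aside, for it lies out beyond the ether oxygen, at the opposite end of the benzene ring.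

Now look at what flanks the bond. Around C3-C6, C1 bears a methyl group, N8 belongs to a fused ring, C5 bears a methyl group and C9 bears a hydrogen. Put names on the hydrogens that face each other: H2 belongs to the methyl group on C5, H10 to the methyl group on C1, H9 sits directly on C9, and H7 sits on the imidazole carbon that is bonded to N8. Going through the plane brings C5 past N8 and C9 past C1.

The drawing leaves several things open. How far from level do the ring planes sit at rest, and how level do they get on the way through? Which hydrogens meet on each edge? Does the central bond stretch, and does the angle at C3 open? What does the passage cost, and do the start and end differ? And what of the other passage, with C5 swung past C1?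

Take the shape first. The angle between the two ring planes reads 12° at the transition state, against about 80° before the turn and about 80° after the turn. The torsion C5-C3-C6-C1 measures 174° at the saddle. Before the turn C3-C6 is 1.49 Å, at the transition state 1.51 Å, after the turn 1.49 Å, and the angle C5-C3-C6 passes from 120° through 132° in the transition state to 120°. On the edge where C5 faces N8, the closest contact at the saddle point is H2···H7 at 1.92 Å. Where C9 passes C1, H9···H10 closes to 1.99 Å at the saddle point. The potential mimics ωB97M-V in def2-TZVPD.

With the shape in hand, turn to the energies. The measure is gas-phase electronic energy, from the starting form. The path runs through a saddle point 36.5 kcal/mol above the start. The path was traced from a single starting conformer. The end minus the start comes to 0.1 kcal/mol, and the two count as level. The passage with C5 facing C1 was not computed.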